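Let us begin with what the forecaster could see, and what not. It saw the drawn structures, the bonds that change, and the method to be used. It saw no energy, no length, no bond order. You are in the same position for the next few minutes, so look with me.

The reactant is `C[CH2:3][CH2:4][N:1](N)C(N)=O`. C4 is a methylene carbon that sits on N1, and N1 also carries an amino group and the carbonyl carbon of an amide group. On its other side C4 is joined to C3, which belongs to an ethyl group. What has to happen? C4-C3 breaks, C4-H4 breaks, and C3-H4 forms. The ethyl group then leaves as `C[CH3:3]`, and what stays is `[H]/[C-:4]=[N+:1](\N)C(N)=O`, where C4 keeps only N1 and one hydrogen and is drawn with a formal negative charge next to a positive nitrogen. Three of the named atoms, C3, C4 and H4, form the ring in which the hydrogen moves.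

How did the forecaster get from there to numbers? The forecaster reasoned that the remaining fragment is a carbene fed by the lone pair on N1. It thought that the amino group and the carbonyl group on N1 would pull on that same lone pair, so that the support for C4 should be only partial. The forecaster judged a hydrogen transfer inside a three-membered arrangement to be costly, because the hydrogen would have to bridge two carbons that are themselves moving apart. The forecaster concluded that the barrier should be very high. It expected a late transition state, with the hydrogen nearly midway between the two carbons. The new bond to C3 should still be lengthened there, and the old bond to C4 should be clearly stretched.

Now to the calculation, geometry first. Where is the hydrogen at the saddle point? The optimised structure has C3-H4 measuring 1.42 Å at the transition state. The forecast of 1.40 Å for C3-H4 was 0.02 Å too short, which counts as a hit. On the side that the hydrogen leaves, you start from C4-H4 measuring 1.10 Å at the reactant end of the path, and you arrive at C4-H4 measuring 1.20 Å at the transition state. For this old bond, the forecast of 1.35 Å for C4-H4 was 0.15 Å too long, which counts as a hit. The carbon-carbon bond goes from C4-C3 measuring 1.53 Å at the reactant end of the path to C4-C3 measuring 2.24 Å at the transition state.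

What moves when the system crosses the saddle point? The vibrational analysis shows a single imaginary frequency of 1196i cm-1, and of the stretching of the three forming and breaking bonds in the imaginary mode, C3-H4 makes up 82%.

How high is the climb? A word on conventions: the level is B3LYP-D3(BJ)/def2-SVP in the gas phase and the energies are given in electronic energy, unless something else is named; a barrier is counted from the minimum at the reactant end of the path. The step has a barrier in electronic energy above the minimum at the reactant end of the path at B3LYP-D3(BJ)/def2-SVP in the gas phase that comes to 74.5 kcal/mol. On that height, the blind forecast of 75.0 kcal/mol for the barrier in electronic energy above the minimum at the reactant end of the path at B3LYP-D3(BJ)/def2-SVP in the gas phase was 0.5 kcal/mol too high, which counts as a hit. The two ends of the path are separated by a 52.9 kcal/mol reaction energy in electronic energy between the minima at the two ends of the path at B3LYP-D3(BJ)/def2-SVP in the gas phase.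

One question is left: how far have the bonds come at the top? You need a definition here: the bond orders are of Wiberg's kind, in the IAO basis and the charges are IAO charges. Bond by bond, C3-H4 stands at 32% of its change in bond order at the transition state, and C4-H4 stands at 33% of its change in bond order. For the carbon-carbon bond, C4-C3 stands at 47% of its change in bond order. On average the three forming and breaking bonds stand at 37% of their change in bond order. As to where the saddle point lies along the path, the blind forecast that the transition state would be late does not hold: this is an early transition state.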